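Here is the step as drawn: `[c:3]1([O-:7])cccn(c1=O)CC(N[C@H](C(=O)OCc1ccccc1)C(C)C)=O.c1c(ccc([CH2:2][Br:9])c1)F>>C(C(=O)N[C@@H](C(C)C)C(=O)OCc1ccccc1)n1ccc[c:3](c1=O)[O:7][CH2:2]c1ccc(F)cc1.[Br-:9]`.

The forecaster reasoned that O7 would attack C2 from the back and push out bromide. It judged O7 a moderate nucleophile. It reasoned that the charge on O7 would spread into the ring and, mistakenly, toward the neighbouring carbonyl, which is cross-conjugated and cannot take up that charge by resonance. It also expected that carbonyl oxygen to add some repulsion. The forecaster thought the side-chain amide hydrogen might bind the oxide and hold the reactants lower, which would raise the barrier a little. The benzylic carbon should be open to attack, and the neighbouring ring should help the transition state through overlap with the two changing bonds. Bromide should be a good leaving group, and the step should be clearly exothermic. The forecaster inferred a free energy barrier from these points.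

The forecaster reasoned that a clearly exothermic step should have a somewhat early transition state. It assumed that a benzylic carbon would make that transition state loose. It expected C2-Br9 to be stretched and O7-C2 to be long there, and it guessed a length for each.

In the drawing, O7 bears the negative charge and is bonded to C3 of a six-membered ring. C3 stands next to the ring carbonyl carbon. C2 is the methylene carbon between the fluorinated benzene ring and Br9. O7-C2 forms and C2-Br9 breaks.

The drawing shows an SN2 attack on an alkyl halide by an aryloxide.

The source of both geometries and energies is the neural network potential OrbMol v2.

Throughout, the zero is the complex of the two partners, with gas-phase free energy (298 K, 1 atm, low modes treated after Grimme), unless noted.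

How high is the step? The computation gives a barrier that comes to 8.8 kcal/mol. The blind forecast of 14.0 kcal/mol for the barrier ended up 5.2 kcal/mol too high. The path began from one starting conformer.

Now for the bonds themselves. Wiberg bond orders and charges were taken from GFN2-xTB. The bonds at the reacting atoms come to O7-C2 with a bond order of 0.23 at the saddle, C2-Br9 with a bond order of 0.51 and C3-O7 with a bond order of 1.37.

The bond to the leaving group comes next, and the calculation yields a C2-Br9 separation of 1.99 Å at the start of the path and C2-Br9 measuring 2.41 Å at the saddle point. The forecast of 2.38 Å for C2-Br9 turned out 0.03 Å too short.

For the new bond the optimised structures have O7-C2 of length 1.44 Å at the path's product end and O7-C2 measuring 2.16 Å at the saddle point. The guess of 2.07 Å for O7-C2 ended up 0.09 Å too short. The potential was fitted to ωB97M-V/def2-TZVPD.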